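Bonds to keep straight in `CCOC(=O)C[c:9]1[n:8][n:5][n:7](C)[n:6]1>>CCOC(=O)C[C:9]#[N+:6][N-:7]C.[N:8]#[N:5]`: C9-N8 and N7-N5 break, while C9-N6 and N5-N8 remain and each ends as a triple bond. The step drawn here, read from left to right, is a loss of dinitrogen from a 2,5-disubstituted tetrazole to a nitrile imine.

Now the reactant, atom by atom: `CCOC(=O)C[c:9]1[n:8][n:5][n:7](C)[n:6]1`. It is a five-membered ring of four nitrogens and one carbon. Walking round it gives C9, N8, N5, N7, N6 and back to C9. C9 is the only ring carbon, with N8 on one side and N6 on the other. N7 has N5 on one side and N6 on the other. So N6 is the ring atom between the two atoms that carry substituents, and N8 and N5 are the adjacent pair along the other arc of the ring.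

Substituents: N7 bears a methyl group. C9 bears a methylene carbon, and that methylene carries the ester group, an ethyl ester, which puts the ester's carbonyl carbon two bonds from C9. N8, N5 and N6 carry nothing beyond their ring neighbours.

Both breaking bonds end at the N8 and N5 pair: C9-N8 ties that pair to the ring carbon, and N7-N5 ties it to the nitrogen with the methyl group. Cut both and the ring is open at two places, so two molecules come out. N8 and N5 leave bonded only to each other, as `[N:8]#[N:5]`. N5-N8 is the ring bond inside that pair, and it ends as the triple bond of dinitrogen.

Everything else stays in one chain, the nitrile imine `CCOC(=O)C[C:9]#[N+:6][N-:7]C`. Reading along it: the methylene with its ester group on C9, C9 triple-bonded to N6, N6 singly bonded to N7, and N7 with its methyl group. As drawn, N6 has a formal plus charge and N7 a formal minus charge, and these cancel within the molecule. Each substituent stays on the atom where it began. No hydrogen moves, and nothing changes inside the ester group or the methyl group.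

At B3LYP-D3(BJ)/def2-SVP in the gas phase: electronic energies, counted from the minimum at the reactant end of the path; a bond's progress is the share made of its change in Wiberg bond order between the path's two ends. The barrier comes to 44.5 kcal/mol, the reaction energy to +23.5 kcal/mol. The saddle point in numbers: C9-N8 1.80 Å (bond order 0.53) and N7-N5 2.17 Å (bond order 0.32). On the mean the two breaking bonds have come 68% of their way at the saddle point; the 74 steps of its class computed alike show a median of 68%, eight of ten between 67% and 71%: this step lies at that median. Halved at the median of their reaction energies, +20.4 kcal/mol, these steps show a median of 68% at the saddle points of the less uphill half and of 69% in the other half: within a point of each other: in this class the two halves do not part; this step is of the more uphill half. From class to class: of the 87 classes computed alike, the third whose median reaction energies are the most downhill (-107.9 kcal/mol to -31.5 kcal/mol) has its classes' saddle points at a median of 27%, the middle third 39%, the third at the uphill end (-9.5 kcal/mol to +39.7 kcal/mol) 51%; this step's class, at +20.4 kcal/mol, is of the last third; for related steps textbooks know this direction, the more downhill the earlier the saddle point, as the Hammond postulate. Within 3 points of the median of this step's class: there lie eight of ten or more of its steps, and so much a next step of the class has to allow for.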